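`Cl[C:3](=[CH2:8])[CH:2]=[O:5].C/[CH:7]=[CH:1]/Sc1ccccc1`

The drawing alone settles which groups sit at the reacting atoms. In one partner, C3 carries a chlorine atom and is bonded to the methylene carbon C8 and to the carbonyl carbon C2, which bears O5. In the other, C7 carries a methyl group, C1 carries a phenylthio group, and a double bond joins the two. The step as drawn is `Cl[C:3](=[CH2:8])[CH:2]=[O:5].C/[CH:7]=[CH:1]/Sc1ccccc1>>C[C@@H:7]1[CH2:8][C:3](Cl)=[CH:2][O:5][C@H:1]1Sc1ccccc1`. Two bonds form, C8-C7 and O5-C1; C3-C2 rises to a double bond, and C2-O5, C3-C8 and C7-C1 drop to single bonds. The drawn product holds a six-membered ring.

As drawn, from left to right, this step is a hetero-Diels-Alder reaction of a heterodiene with an alkene. The donor group on the alkene sits under the heterodiene's two inner atoms, and the group on the alkene's other carbon points away from them.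

Throughout this discussion, charges are IAO charges and bond orders are Wiberg bond orders in the IAO basis.

From these structures one would expect the sulfur group on C1 to make C7 the nucleophilic end of the alkene. The forecaster reasoned that C8 would be the most electrophilic carbon of the heterodiene and O5 its nucleophilic end. It concluded that C8-C7 should change before O5-C1. The forecaster argued that no charged intermediate would need to be a true minimum, so the path should run in one stage. It reasoned that the transition state should be early, with the carbon-carbon bond partly formed and the carbon-oxygen bond at its beginning. The forecaster judged that this electronic matching should give a barrier lower than that of a nonpolar pairing.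

The level is B3LYP-D3(BJ)/def2-SVP in the gas phase, the energies are given in electronic energy and a barrier is counted from the complex of the two partners, unless something else is named. Consider C8-C7 and O5-C1 along the path: the point at 2% of the stretch of the path in which the bonds change has an electronic energy at B3LYP-D3(BJ)/def2-SVP in the gas phase of 6.4 kcal/mol above the complex of the two partners, with 2.45 Å for C8-C7 (bond order 0.11), 2.99 Å for O5-C1 (0.02).

Where does the transition state lie? The transition state is reached at 29% of the stretch of the path in which the bonds change. On the placing of that point by bond order, the blind forecast that the transition state would be early holds: the two forming bonds have made 35% of their change in bond order at the transition state, on average: by that measure (under 40% early, over 60% late) it is early; where it lies on the way, in per cent of the stretch, is another measure.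

How high is it? The calculation gives a barrier of 21.4 kcal/mol above the complex of the two partners, in electronic energy at ωB97M-V/def2-TZVP//B3LYP-D3(BJ)/def2-SVP in the gas phase. Beside it stands a barrier of 16.1 kcal/mol above the complex of the two partners, in electronic energy at B3LYP-D3(BJ)/def2-SVP in the gas phase. The blind forecast of 11.0 kcal/mol for the barrier in electronic energy above the complex of the two partners at B3LYP-D3(BJ)/def2-SVP in the gas phase proved 5.1 kcal/mol too low.

Do the two bonds change together or one after the other? C8-C7 has made half of its change by 25% of the stretch of the path in which the bonds change, and O5-C1 has made half of its change by 77% of that stretch. The blind forecast that C8-C7 would change before O5-C1 along the path holds: along the path C8-C7 changes before O5-C1. For the course of the whole path, the forecast that the path would run in one stage holds: the path runs in one stage.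

The bond to watch now is O5-C1: the point at 76% of the stretch of the path in which the bonds change has an electronic energy at B3LYP-D3(BJ)/def2-SVP in the gas phase of 10.2 kcal/mol above the complex of the two partners, with 1.59 Å for C8-C7 (bond order 0.90), 2.07 Å for O5-C1 (0.45). From the point at 76% of that stretch the energy has 32.1 kcal/mol yet to fall to the minimum at the product end of the path. The step has a reaction energy of -21.9 kcal/mol between the minima at the two ends of the path, in electronic energy at B3LYP-D3(BJ)/def2-SVP in the gas phase.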